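Bonds to make and break in `C/[CH:8]=[CH:1]\O.N[NH:2][CH:3]=O>>C[C@@H:8]([CH:3]=O)[C@H:1](O)[NH:2]N`: C8-C3 and C1-N2 are made, N2-C3 is broken. A class here gathers steps in which the same bonds change; in this step a carbon-carbon bond forms, a carbon-nitrogen bond forms, a carbon-nitrogen bond breaks and a carbon-carbon double bond becomes a single bond; its fellow members are steps that start from two molecules, from a public data set, recomputed here. For the class it counts which bonds change and which of them share an atom, nothing else in the molecules; no member has more than 10 non-hydrogen atoms. The enol `C/[CH:8]=[CH:1]\O` is a three-carbon chain whose alkene carbons are C8 and C1. C8 carries a methyl group and one hydrogen, C1 carries the hydroxyl group and one hydrogen, and the methyl and hydroxyl groups are drawn cis across the double bond. The other molecule, `N[NH:2][CH:3]=O`, is formic hydrazide. Its N2 carries one hydrogen and a terminal amino group. Its C3 is the formyl carbon, with one hydrogen and a double bond to oxygen. The link N2-C3 breaks, so the formyl group and the nitrogen end each need a new carbon partner, and the alkene offers two. C1-C8 drops to a single bond. In the calculation the saddle point has C8, C1, N2 and C3 in a ring of four atoms. In the product C8 bears the formyl group beside its methyl group, C1 bears the hydrazinyl group beside its hydroxyl group, and both carbons are drawn as stereocentres with a set configuration. Barriers from the separated molecules, in electronic energy, in the gas phase, on geometries optimised at B3LYP-D3(BJ)/def2-SVP. 50.0 kcal/mol at B3LYP/def2-SVP, 43.6 kcal/mol at B3LYP-D3(BJ)/def2-SVP: this step's barrier moves by -6.4 kcal/mol between the two. That move has a median of -7.1 kcal/mol in its class (217 steps computed alike) and runs from -9.3 kcal/mol to -5.9 kcal/mol in eight of ten: this step lies inside that span. The barrier at B3LYP-D3(BJ)/def2-SVP of a next step computed alike is estimated by its barrier at B3LYP/def2-SVP with the class's median added, give or take 2.2 kcal/mol: of the steps counted, eight of ten or more bear that out. Taken as it is, this step's barrier at B3LYP/def2-SVP misses the one at B3LYP-D3(BJ)/def2-SVP by 6.4 kcal/mol; with the median added it reads 42.9 kcal/mol and misses by 0.7 kcal/mol: within the allowance. This step belongs to the 217 steps counted.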